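`C[Si:6](C)(C)[C:3](c1cccc(C#N)c1)=[O:1]>>C[Si:6](C)(C)[O:1][C:3]c1cccc(C#N)c1`

`CC[C:3](=[O:1])[Si:6](C)(C)C>>CC[C:3][O:1][Si:6](C)(C)C`

One class holds both reactions shown: taken from left to right as drawn, either one is a 1,2-shift of silicon from carbon to oxygen in an acylsilane.

In both reactions the same three atoms take part in the bond changes: the carbon C3, the oxygen O1 and the silicon Si6 of a trimethylsilyl group. On the left-hand side of each reaction stands an acylsilane, with O1 doubly bonded to C3 and Si6 singly bonded to C3. On the right-hand side stands an isomer of it, in which Si6 is bonded to O1, O1 is bonded to C3, and C3 carries two bonds only, as a divalent carbon. Si6-O1 is the new bond, present on the right-hand side alone. Si6-C3 is lost. C3-O1 drops to a single bond. The one group changed from member to member is the substituent on C3: a 3-cyanophenyl group in the 3-cyanophenyl member, an ethyl group in the ethyl member. On each side of both reactions this group sits directly on C3, an atom whose bonds change. In the 3-cyanophenyl member the cyano group stands further off, on the ring position meta to the ring carbon attached to C3.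

Which member has the lower, that is the more negative, reaction energy is said only for differences above 1.0 kcal/mol; a reaction energy is, for both members, the difference between the reactant and the product, each at its lowest located minimum, left-hand side subtracted from right-hand side; the reaction energies compared are electronic ones, for the gas phase; the structures of reactants and products were optimised once, at B3LYP-D3(BJ)/def2-SVP, and both levels use them.

The 3-cyanophenyl member has a reaction energy of 28.0 kcal/mol at B3LYP-D3(BJ)/def2-SVP, the ethyl member one of 30.8 kcal/mol, so that the 3-cyanophenyl member lies 2.8 kcal/mol lower.

The 3-cyanophenyl member's reaction energy at B3LYP-D3(BJ)/def2-TZVP amounts to 24.7 kcal/mol, the ethyl member's to 27.4 kcal/mol; the difference comes to 2.7 kcal/mol, and the lower value belongs to the 3-cyanophenyl member.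

The difference, the ethyl member's reaction energy less the 3-cyanophenyl member's, is what a formal exchange would cost or give: the ethyl member's reaction forwards together with the 3-cyanophenyl member's backwards.

Between B3LYP-D3(BJ)/def2-SVP and B3LYP-D3(BJ)/def2-TZVP the shifts in reaction energy are -3.3 kcal/mol for the 3-cyanophenyl member, -3.4 kcal/mol for the ethyl member; with its sign, the difference is +2.8 kcal/mol before and +2.7 kcal/mol after the change, 0.1 kcal/mol apart.

Within the class (98 counted pairs from 80 reactions), the median sizes are 3.8 kcal/mol for the shift of a reaction energy and 0.1 kcal/mol for the change of a difference; in eight pairs out of ten the change stays at 0.5 kcal/mol or less; ranking is possible at B3LYP-D3(BJ)/def2-SVP for 47 pairs: at B3LYP-D3(BJ)/def2-TZVP the ranking comes out the same in 43, opposite in none, too close to call in 4; this pair was itself counted.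

Looking ahead to the next pair of this class, take the difference as it stands at B3LYP-D3(BJ)/def2-SVP and use that value at B3LYP-D3(BJ)/def2-TZVP: eight pairs out of ten stay within 0.5 kcal/mol; the ranking is kept in 43 of 47 ranked pairs; the 0.1 kcal/mol of a difference compares with 3.8 kcal/mol for a reaction energy on its own: at least double; the 0.5 kcal/mol reflects how the differences scatter, not how accurate either level is.

The rule, applied to this pair, misses by 0.1 kcal/mol, within the 0.5 kcal/mol allowed; the 3-cyanophenyl member stays the lower member, at B3LYP-D3(BJ)/def2-SVP and at B3LYP-D3(BJ)/def2-TZVP.

How often such an estimate holds was counted on some computed cases of the class; for further cases it may hold less often.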